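Take the ketone `Cl[C:4]1=[C:8](C2CCCC2)[C@H:7]2CC[C@@H:6]1[C:2]2=[O:1]`. Its carbonyl carbon C2 is bonded to C6 and to C7. C6 is bonded to C4, which bears the chlorine, and C7 is bonded to C8, which bears the cyclopentyl ring. A double bond joins C4 and C8, and a two-carbon chain links C6 and C7.

What becomes of this skeleton? The drawing answers that: `Cl[C:4]1=[C:8](C2CCCC2)[C@H:7]2CC[C@@H:6]1[C:2]2=[O:1]>>[O+:1]#[C-:2].Cl[C:4]1=[CH:6]CC[CH:7]=[C:8]1C1CCCC1`. As drawn, from left to right, this step is a cheletropic loss of carbon monoxide from a cyclic ketone to a diene.

Which bonds change? Two bonds break, C6-C2 and C7-C2, and C2 leaves with O1 as carbon monoxide, with C2-O1 rising to a triple bond. In the ring that remains, C6-C4 rises to a double bond, C8-C7 rises to a double bond, and C4-C8 drops to a single bond.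

How high is the saddle point of this step, and what is the energy from one end to the other? The saddle point and the minima on both sides were optimised at B3LYP-D3(BJ)/def2-SVP, and each other level here is a single point on those structures. The setting, unless another is named: electronic energy, B3LYP-D3(BJ)/def2-SVP, the gas phase, with a barrier measured from the reactant at its lowest located minimum. The calculation arrives at a 35.4 kcal/mol barrier at B3LYP-D3(BJ)/def2-SVP in the gas phase, in electronic energy, above the reactant at its lowest located minimum. For the two ends of the step, it has a 12.3 kcal/mol reaction energy at B3LYP-D3(BJ)/def2-SVP in the gas phase, in electronic energy, between the separate, relaxed molecules of the two sides.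

What does B3LYP/6-31G(d) give for the step? Its single points yield a 35.9 kcal/mol barrier at B3LYP/6-31G(d)//B3LYP-D3(BJ)/def2-SVP in the gas phase, in electronic energy, above the reactant at its lowest located minimum. The two ends come to a 9.4 kcal/mol reaction energy at B3LYP/6-31G(d)//B3LYP-D3(BJ)/def2-SVP in the gas phase, in electronic energy, between the separate, relaxed molecules of the two sides. Going from B3LYP-D3(BJ)/def2-SVP to B3LYP/6-31G(d)//B3LYP-D3(BJ)/def2-SVP, in electronic energy in the gas phase, moves the barrier, counted from the reactant at its lowest located minimum, by 0.5 kcal/mol: the two values count as about the same.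

What comes out at M06-2X/6-311+G(d,p)? The saddle point stands at a 36.9 kcal/mol barrier at M06-2X/6-311+G(d,p)//B3LYP-D3(BJ)/def2-SVP in the gas phase, in electronic energy, above the reactant at its lowest located minimum. The ends of the step come to an 8.1 kcal/mol reaction energy at M06-2X/6-311+G(d,p)//B3LYP-D3(BJ)/def2-SVP in the gas phase, in electronic energy, between the separate, relaxed molecules of the two sides. Going from B3LYP-D3(BJ)/def2-SVP to M06-2X/6-311+G(d,p)//B3LYP-D3(BJ)/def2-SVP, in electronic energy in the gas phase, raises the barrier, counted from the reactant at its lowest located minimum, by 1.5 kcal/mol.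

And at M06-2X/def2-TZVP? Here the saddle point stands at a 36.9 kcal/mol barrier at M06-2X/def2-TZVP//B3LYP-D3(BJ)/def2-SVP in the gas phase, in electronic energy, above the reactant at its lowest located minimum. For the ends there is a 7.0 kcal/mol reaction energy at M06-2X/def2-TZVP//B3LYP-D3(BJ)/def2-SVP in the gas phase, in electronic energy, between the separate, relaxed molecules of the two sides. Going from B3LYP-D3(BJ)/def2-SVP to M06-2X/def2-TZVP//B3LYP-D3(BJ)/def2-SVP, in electronic energy in the gas phase, raises the barrier, counted from the reactant at its lowest located minimum, by 1.5 kcal/mol.

Two levels remain. What does ωB97M-V/def2-TZVP give? The single points yield a 39.5 kcal/mol barrier at ωB97M-V/def2-TZVP//B3LYP-D3(BJ)/def2-SVP in the gas phase, in electronic energy, above the reactant at its lowest located minimum. The ends come to a 9.5 kcal/mol reaction energy at ωB97M-V/def2-TZVP//B3LYP-D3(BJ)/def2-SVP in the gas phase, in electronic energy, between the separate, relaxed molecules of the two sides. Going from B3LYP-D3(BJ)/def2-SVP to ωB97M-V/def2-TZVP//B3LYP-D3(BJ)/def2-SVP, in electronic energy in the gas phase, raises the barrier, counted from the reactant at its lowest located minimum, by 4.1 kcal/mol.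

What, finally, does ωB97X-D/def2-SVP give? The saddle point stands at a 43.8 kcal/mol barrier at ωB97X-D/def2-SVP//B3LYP-D3(BJ)/def2-SVP in the gas phase, in electronic energy, above the reactant at its lowest located minimum. For the ends there is a 16.7 kcal/mol reaction energy at ωB97X-D/def2-SVP//B3LYP-D3(BJ)/def2-SVP in the gas phase, in electronic energy, between the separate, relaxed molecules of the two sides. Going from B3LYP-D3(BJ)/def2-SVP to ωB97X-D/def2-SVP//B3LYP-D3(BJ)/def2-SVP, in electronic energy in the gas phase, raises the barrier, counted from the reactant at its lowest located minimum, by 8.4 kcal/mol.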